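We have two molecules on the board. In `Br[C:2]#[N+:3][O-:9]` a bromine sits on C2, C2 is triple-bonded to N3, and N3 carries O9, the atom with the formal negative charge. In `CO/[CH:8]=[CH:6]/C=O` the double bond runs between C8 and C6, with a methoxy group on C8 and a formyl group on C6.

If we lay C2, N3 and O9 across that double bond, two new bonds must form, one from C2 and one from O9, and the ends can meet in two ways. We name each way by where C6, the carbon with the formyl group, comes to rest. In `Br[C:2]#[N+:3][O-:9].CO/[CH:8]=[CH:6]/C=O>>CO[C@H:8]1[O:9][N:3]=[C:2](Br)[C@@H:6]1C=O` C2 joins C6 and O9 joins C8, giving `CO[C@H]1ON=C(Br)[C@@H]1C=O`; we call this the formyl-bearing carbon at carbon path. In `Br[C:2]#[N+:3][O-:9].CO/[CH:8]=[CH:6]/C=O>>CO[C@H:8]1[C:2](Br)=[N:3][O:9][C@@H:6]1C=O` C2 joins C8 and O9 joins C6, giving `CO[C@H:8]1[C:2](Br)=[N:3][O:9][C@@H:6]1C=O`; we call this the formyl-bearing carbon at oxygen path. Both products as drawn hold a five-membered ring made of the same five atoms, and in both C2 keeps a double bond to N3. On both paths C6-C8 drops to a single bond. In one ring C6 has C2 as its neighbour, and in the other it has O9.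

Which way should the ends meet? Before any calculation we can ask what the structures alone offer, and here we follow the forecaster. The forecaster reasoned that the methoxy group and the formyl group would reinforce one another in polarizing the double bond. It reasoned that the methoxy group would feed electron density onto C6 and that the formyl group would pull density away from C8. The forecaster judged that C6 would be the nucleophilic carbon and C8 the electrophilic one. The forecaster thought that the dipole would be polarized the opposite way, with the bromine sharpening the electrophilic character of C2 and with O9 as the nucleophilic end. The forecaster argued that matching the ends would pair C2 with C6 and O9 with C8. It argued that both interactions would be mismatched on the other path. The forecaster expected that the formyl-bearing carbon at carbon path would have the lower barrier, and it expected that the gap between the two barriers would be clear.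

What follows is electronic energy at ωB97M-V/def2-TZVP on geometries from B3LYP-D3(BJ)/def2-SVP in the gas phase wherever nothing else is named, with each barrier counted from the separated molecules. The blind forecast that the formyl-bearing carbon at carbon path would have the lower barrier holds: the barrier in electronic energy above the separated molecules at ωB97M-V/def2-TZVP//B3LYP-D3(BJ)/def2-SVP in the gas phase on the formyl-bearing carbon at carbon path, 11.1 kcal/mol, is lower than that on the formyl-bearing carbon at oxygen path, 14.5 kcal/mol. On the size of the gap, the blind forecast of 3.5 kcal/mol for the gap by which the formyl-bearing carbon at carbon path would lie below the other, both barriers taken in electronic energy above the separated molecules at ωB97M-V/def2-TZVP//B3LYP-D3(BJ)/def2-SVP in the gas phase, came out 0.1 kcal/mol too large, which counts as a hit.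

The formyl-bearing carbon at carbon path is favoured over the formyl-bearing carbon at oxygen path, of the paths computed, and the barrier in electronic energy above the separated molecules at ωB97M-V/def2-TZVP//B3LYP-D3(BJ)/def2-SVP in the gas phase of the formyl-bearing carbon at carbon path lies 3.4 kcal/mol below that of the formyl-bearing carbon at oxygen path. A second pair of barriers stands beside these: the barrier in electronic energy above the separated molecules at B3LYP-D3(BJ)/def2-SVP in the gas phase on the formyl-bearing carbon at carbon path, 5.7 kcal/mol, is lower than that on the formyl-bearing carbon at oxygen path, 8.7 kcal/mol. We also have the two products to compare, and here the reaction energy in electronic energy between the separate, relaxed molecules of the two sides at ωB97M-V/def2-TZVP//B3LYP-D3(BJ)/def2-SVP in the gas phase on the formyl-bearing carbon at carbon path, -52.8 kcal/mol, is lower than that on the formyl-bearing carbon at oxygen path, -45.1 kcal/mol.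

Now we go back to the two transition states. At each of them the reacting atoms form a ring of five atoms. The charges are IAO charges and the bond orders are of Wiberg's kind, in the IAO basis, at B3LYP-D3(BJ)/def2-SVP. At C2-C6 and O9-C8, the two forming bonds have made 22% of their change in bond order on average at the transition state of the formyl-bearing carbon at carbon path. At C2-C8 and O9-C6, the two forming bonds have made 29% of their change in bond order on average at the transition state of the formyl-bearing carbon at oxygen path. How evenly do the two bonds of a pair move? The synchronicity at the transition state of the formyl-bearing carbon at carbon path, 0.86, is larger than that at the transition state of the formyl-bearing carbon at oxygen path, 0.75. For the position on each path, the transition state is early in both paths.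

Let us write the charges on the board next, one atom at a time. At the dipole carbon, the charge on C2 at the transition state of the formyl-bearing carbon at oxygen path, -0.11 e, and that at the transition state of the formyl-bearing carbon at carbon path, -0.12 e, are about the same. The alkene carbons come next, where we read C6 with a charge of -0.26 e at the transition state of the formyl-bearing carbon at carbon path and C8 with a charge of 0.15 e. The other transition state has C6 with a charge of -0.22 e at the transition state of the formyl-bearing carbon at oxygen path and C8 with a charge of 0.09 e. That leaves the oxygen, where the charge on O9 at the transition state of the formyl-bearing carbon at oxygen path, -0.28 e, is more positive than that at the transition state of the formyl-bearing carbon at carbon path, -0.34 e.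

Does the charge on O9 at the transition state go along with the barrier in this pair?

In this pair the lower barrier in electronic energy above the separated molecules at ωB97M-V/def2-TZVP//B3LYP-D3(BJ)/def2-SVP in the gas phase goes with the more negative charge on O9 at the transition state.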